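Start with what the drawing shows. The dipole `[CH2:6]=[N+:1]=[N-:8]` is a chain of three atoms: the methylene carbon C6, the central nitrogen N1 with the formal positive charge, and the terminal nitrogen N8 with the formal negative charge. The alkene `[CH2:4]=[C:2](C)C(C)C` has two unlike ends. C4 is a plain methylene carbon. C2 carries a methyl group and an isopropyl group and has no hydrogen of its own. In the product `CC(C)[C@:2]1(C)[CH2:4][CH2:6][N:1]=[N:8]1` the bond C6-C4 forms and the bond N8-C2 forms, so a ring of five atoms is drawn. C2 ends up with four different neighbours in that ring, and C4-C2 and C6-N1 each drop to a single bond.

How high is the climb to that ring? The forecaster reasoned that the carbon end of the dipole is its nucleophilic end and would seek the open methylene carbon. It thought that the two alkyl groups on the other alkene carbon should make the alkene a poorer partner for the dipole. It also expected the isopropyl group to stand in the way of the incoming nitrogen. Both effects, the forecaster argued, should push the barrier above that of a simpler alkene. Against this the forecaster judged the dipole to be small and reactive, so the climb should stay within bounds. For the energy of the whole step the forecaster reasoned that trading two pi bonds for two sigma bonds should release a great deal of energy, and it expected the quaternary centre in the ring to give a part of that back.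

A word on bookkeeping comes before any energy: barriers are counted from the separated molecules; unless something else is named they are given in electronic energy, in the gas phase, at ωB97M-V/def2-TZVP//B3LYP-D3(BJ)/def2-SVP. For the saddle point, where the reacting atoms form a ring of five atoms, the calculation finds a barrier in electronic energy above the separated molecules at ωB97M-V/def2-TZVP//B3LYP-D3(BJ)/def2-SVP in the gas phase that comes to 17.4 kcal/mol. On the height of the climb, the blind forecast of 17.5 kcal/mol for the barrier in electronic energy above the separated molecules at ωB97M-V/def2-TZVP//B3LYP-D3(BJ)/def2-SVP in the gas phase came out 0.1 kcal/mol too high, which counts as a hit. The ring itself lies at a reaction energy in electronic energy between the separate, relaxed molecules of the two sides at ωB97M-V/def2-TZVP//B3LYP-D3(BJ)/def2-SVP in the gas phase that comes to -40.5 kcal/mol. The blind forecast of -38.0 kcal/mol for the reaction energy in electronic energy between the separate, relaxed molecules of the two sides at ωB97M-V/def2-TZVP//B3LYP-D3(BJ)/def2-SVP in the gas phase came out 2.5 kcal/mol too high.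

That one saddle point can be quoted with other numbers as well. Side by side, with the saddle point and the minima on both sides kept as optimised at B3LYP-D3(BJ)/def2-SVP, the barrier in electronic energy above the separated molecules in the gas phase comes to 13.4 kcal/mol at B3LYP-D3(BJ)/def2-SVP, 14.6 kcal/mol at M06-2X/6-31G(d), 18.5 kcal/mol at M06-2X/def2-TZVP, 13.0 kcal/mol at PBE0-D3(BJ)/def2-SVP and 17.4 kcal/mol at ωB97M-V/def2-TZVP. Set against the level of the geometry, going from B3LYP-D3(BJ)/def2-SVP to M06-2X/6-31G(d)//B3LYP-D3(BJ)/def2-SVP, in electronic energy in the gas phase, raises the barrier, counted from the separated molecules, by 1.1 kcal/mol. With the same functional, going from B3LYP-D3(BJ)/def2-SVP to M06-2X/def2-TZVP//B3LYP-D3(BJ)/def2-SVP, in electronic energy in the gas phase, raises the barrier, counted from the separated molecules, by 5.1 kcal/mol. For the remaining functional, going from B3LYP-D3(BJ)/def2-SVP to PBE0-D3(BJ)/def2-SVP//B3LYP-D3(BJ)/def2-SVP, in electronic energy in the gas phase, moves the barrier, counted from the separated molecules, by 0.5 kcal/mol, which counts as about the same.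

Last come the media. For acetonitrile, going from the gas phase to a conductor-like polarizable continuum model of acetonitrile at B3LYP-D3(BJ)/def2-SVP, in electronic energy, moves the barrier, counted from the separated molecules, by 1.0 kcal/mol, which counts as about the same, and going from the gas phase to the SMD (solvation model based on density) continuum model of acetonitrile at B3LYP-D3(BJ)/def2-SVP, in electronic energy, moves the barrier, counted from the separated molecules, by 0.4 kcal/mol, which counts as about the same. For toluene, going from the gas phase to a conductor-like polarizable continuum model of toluene at B3LYP-D3(BJ)/def2-SVP, in electronic energy, moves the barrier, counted from the separated molecules, by 0.6 kcal/mol, which counts as about the same, and going from the gas phase to the SMD (solvation model based on density) continuum model of toluene at B3LYP-D3(BJ)/def2-SVP, in electronic energy, moves the barrier, counted from the separated molecules, by 0.6 kcal/mol, which counts as about the same.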